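`[O:7]=[CH2:9].C[CH:3](C)[CH:6](O)O`

Notes to self on the hydrogen transfer to formaldehyde. Two bonds form, C9-H3 and O7-H6, and two bonds break, H3-C3 and H6-C6. Written out with labels: `[O:7]=[CH2:9].C[CH:3](C)[CH:6](O)O>>[OH:7][CH3:9].C[C:3](C)=[C:6](O)O`.

Reading the structures: `[O:7]=[CH2:9]` takes up both hydrogens, the former H3 on its carbon C9 and the former H6 on its oxygen O7, and ends as `[CH3:9][OH:7]`. Along the way C9-O7 drops to a single bond. The other molecule, `C[CH:3](C)[CH:6](O)O`, gives up H3 from C3, the carbon with the two methyl groups, and H6 from C6, the carbon with the two hydroxyl groups. C3 and C6 are neighbours, and C6-C3 rises to a double bond, which leaves `C[C:3](C)=[C:6](O)O`. At the saddle point the reacting atoms form a ring of six: C9, H3, C3, C6, H6, O7.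

Everything below uses one set of optimised structures, the saddle point plus the minima on both sides, found at B3LYP-D3(BJ)/def2-SVP; every other level is a single point on those structures. Convention for the energies: barriers are counted from the separated molecules; unless something else is named they are given in electronic energy, in the gas phase, at B3LYP-D3(BJ)/def2-SVP.

Questions to keep open. How high is the barrier at the level of the geometries? What does each of the other two levels give for it? Where does the product side lie in each case?

For the starting value, the calculation finds a barrier in electronic energy above the separated molecules at B3LYP-D3(BJ)/def2-SVP in the gas phase that comes to 43.2 kcal/mol. The product side comes with a reaction energy in electronic energy between the separate, relaxed molecules of the two sides at B3LYP-D3(BJ)/def2-SVP in the gas phase that comes to 6.8 kcal/mol.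

Next, the level whose name differs only by the missing dispersion term. Here the saddle point has a barrier in electronic energy above the separated molecules at B3LYP/def2-SVP//B3LYP-D3(BJ)/def2-SVP in the gas phase that comes to 47.3 kcal/mol. As for the shift, going from B3LYP-D3(BJ)/def2-SVP to B3LYP/def2-SVP//B3LYP-D3(BJ)/def2-SVP, in electronic energy in the gas phase, raises the barrier, counted from the separated molecules, by 4.1 kcal/mol. The two sides are separated by a reaction energy in electronic energy between the separate, relaxed molecules of the two sides at B3LYP/def2-SVP//B3LYP-D3(BJ)/def2-SVP in the gas phase that comes to 5.7 kcal/mol.

Then the third level, with other names for both functional and basis set. The computed value is a barrier in electronic energy above the separated molecules at M06-2X/def2-TZVP//B3LYP-D3(BJ)/def2-SVP in the gas phase that comes to 52.9 kcal/mol, and the products come with a reaction energy in electronic energy between the separate, relaxed molecules of the two sides at M06-2X/def2-TZVP//B3LYP-D3(BJ)/def2-SVP in the gas phase that comes to 4.7 kcal/mol. For the shift, going from B3LYP-D3(BJ)/def2-SVP to M06-2X/def2-TZVP//B3LYP-D3(BJ)/def2-SVP, in electronic energy in the gas phase, raises the barrier, counted from the separated molecules, by 9.7 kcal/mol.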